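`C[CH:5]=[N+:7]=[N-:8].COC(=O)[C:4]1=[CH:6]C(=O)C=CC1=O`

Seeing the two structures, the forecaster judged that the double bond C6-C4 would be strongly electron-poor. The step drawn here, read from left to right, is a 1,3-dipolar cycloaddition of a diazo compound to an alkene. Partner A is `C[CH:5]=[N+:7]=[N-:8]`, which bears C5, N7 and N8, and partner B is `COC(=O)[C:4]1=[CH:6]C(=O)C=CC1=O`, which bears C4 and C6. C5 bears the methyl group and a hydrogen, N7 is the central nitrogen, and N8 is the terminal nitrogen. C4 carries the ester group, C6 carries a hydrogen, and each of these two carbons stands next to a ring carbonyl in a ring of six atoms. Two bonds must form, C5-C6 and N8-C4. The new ring has five atoms: C4, C6, C5, N7 and N8.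

The forecaster argued that the ester group on C4 should pull further density from C6 through conjugation. It expected C5 to be the nucleophilic end of the dipole. The forecaster reasoned that C6 should be the most electrophilic carbon, since it stands beta to the ester group. The main interaction was therefore expected to be C5 reaching toward C6. The contact N8-C4 was expected to develop later, because C4 should be the less electrophilic terminus for a nitrogen nucleophile. The forecaster expected C5-C6 to be considerably shorter than N8-C4 at the transition state. The forecaster reasoned that an alkene this activated and a dipole this nucleophilic should give a low barrier, below that of a plain enone partner. It concluded that the transition state should come early, with both forming bonds still long.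

The calculation begins with the course of the path and its energy. The path runs in one stage. Unless something else is named, an energy here is an enthalpy at ωB97M-V/def2-TZVP on geometries from B3LYP-D3(BJ)/def2-SVP in the gas phase, and a barrier is counted from the complex of the two partners. The climb to the saddle point comes out as a 5.9 kcal/mol barrier in enthalpy above the complex of the two partners at ωB97M-V/def2-TZVP//B3LYP-D3(BJ)/def2-SVP in the gas phase. The blind forecast of 9.5 kcal/mol for the barrier in enthalpy above the complex of the two partners at ωB97M-V/def2-TZVP//B3LYP-D3(BJ)/def2-SVP in the gas phase came out 3.6 kcal/mol too high. Over the whole step the calculation has a -25.8 kcal/mol reaction energy in enthalpy between the minima at the two ends of the path at ωB97M-V/def2-TZVP//B3LYP-D3(BJ)/def2-SVP in the gas phase.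

Two further quantities describe the saddle point in terms of the partners. The electronic distortion energy of partner B at B3LYP-D3(BJ)/def2-SVP in the gas phase, 9.2 kcal/mol, is smaller than that of partner A, 15.6 kcal/mol. Set against these distortions stands an electronic interaction energy of -29.9 kcal/mol between the two distorted partners at the transition state at B3LYP-D3(BJ)/def2-SVP in the gas phase.

The frontier orbitals come next. The pairing of interest starts from the HOMO of partner A at -5.7 eV at B3LYP-D3(BJ)/def2-SVP and the LUMO of partner B at -3.9 eV at B3LYP-D3(BJ)/def2-SVP. The gap from the HOMO of partner B to the LUMO of partner A at B3LYP-D3(BJ)/def2-SVP, 6.3 eV, is larger than the gap from the HOMO of partner A to the LUMO of partner B at B3LYP-D3(BJ)/def2-SVP, 1.8 eV.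

The distribution of charge is the next question. Charges are IAO charges and bond orders are Wiberg bond orders in the IAO basis, at B3LYP-D3(BJ)/def2-SVP. Across the two contacts, partner A has given up 0.31 e of charge at the transition state, and partner B has taken up 0.31 e of charge at the transition state. At the carbon end of the diazo group, the path starts from a charge of -0.19 e on C5 at the reactant end of the path and reaches a charge of -0.08 e on C5 at the transition state. On the ring side, it starts from a charge of -0.09 e on C4 at the reactant end of the path and reaches a charge of -0.15 e on C4 at the transition state.

The geometry of the saddle point then gives the distances across the new ring. The optimised structure has a C5-C6 distance of 2.10 Å. The forecast of 2.20 Å for C5-C6 came out 0.10 Å too long, which counts as a hit. The other new bond stands at an N8-C4 distance of 2.44 Å. The forecast of 2.70 Å for N8-C4 came out 0.26 Å too long. The finished ring has a C5-C6 distance of 1.55 Å at the product end of the path and an N8-C4 distance of 1.53 Å.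

How far the bonds have come can be read from their bond orders. The bond order of C5-C6 at the transition state, 0.43, is larger than that of N8-C4, 0.20. Expressed as progress, C5-C6 stands at 42% of its change in bond order at the transition state, and N8-C4 stands at 19% of its change in bond order. Along the path N8-C4 lags behind C5-C6. Of the bonds already present in the partners, the saddle point has a bond order of 1.22 for C5-N7 at the transition state, a bond order of 1.38 for C6-C4 and a bond order of 2.36 for N7-N8. The two forming bonds have made 31% of their change in bond order on average. The blind forecast that the transition state would be early holds: the saddle point is early.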